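In `CCO[C:7](=[CH2:5])[CH2:3][S@+:1](C)[CH-:8]C(=O)OC>>CCO[C:7]([CH2:5][C@@H:8](C(=O)OC)[S:1]C)=[CH2:3]`, you have to make C5-C8 and break C3-S1. As drawn, from left to right, this step is a [2,3]-sigmatropic rearrangement of an allylic sulfonium or ammonium ylide. What is the reactant `[CH2:5]=[C:7]([CH2:3][S@+:1](C)[CH-:8]C(=O)OC)OCC`? It is one open chain with two formal charges side by side: S1 carries the positive charge, and C8, bonded to it, carries the negative one. S1 has three carbon neighbours: a methyl group, C8 and the methylene carbon C3. C8 bears one hydrogen and a methyl ester group. Where does C3 lead? To C7, which bears an ethoxy group and is double-bonded to the methylene end C5. C5 and C8, the carbons to be joined, are the two ends of the chain C5, C7, C3, S1, C8. What happens to the carbon-carbon bonds at C7? C7-C3 rises to a double bond, and C5-C7 drops to a single bond. And the product `[CH2:3]=[C:7]([CH2:5][C@H:8]([S:1]C)C(=O)OC)OCC`? It carries no formal charge. C8 now bears C5, the ester group, one hydrogen and S1, and S1 keeps only C8 and its methyl group as neighbours. C3 is now a methylene end. Gas phase, electronic energies, barriers from the reactant at its lowest located minimum; the geometries come from B3LYP-D3(BJ)/def2-SVP. The barrier of this step: 9.0 kcal/mol at B3LYP/def2-SVP; 7.6 kcal/mol at B3LYP-D3(BJ)/def2-SVP; the move, -1.4 kcal/mol. Computed alike, 67 steps of its class show a median move of -0.6 kcal/mol; eight of ten of those steps lie between -1.4 kcal/mol and +0.2 kcal/mol: this step lies at the lower edge of that span. In size the class's median move, -0.6 kcal/mol, stays under the allowance, so the allowance matters more; the barrier at B3LYP-D3(BJ)/def2-SVP of a next step computed alike is estimated by its barrier at B3LYP/def2-SVP with the class's median added, give or take 0.8 kcal/mol: eight of ten or more of the counted steps lay inside. Taken as it is, this step's barrier at B3LYP/def2-SVP misses the one at B3LYP-D3(BJ)/def2-SVP by 1.4 kcal/mol; after the median is added the sum, 8.4 kcal/mol, stands 0.8 kcal/mol away, within the allowance. This step belongs to the 67 steps counted. With the geometries unchanged, a better level, ωB97M-V/def2-TZVP, gives this step a barrier of 17.5 kcal/mol.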